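An aryl ring stands on one reacting carbon of the first molecule and a bromine on one reacting carbon of the second: `COCc1ccc([C:5]#[N+:4][S-:3])cc1.Br[C:1]#[CH:2]>>COCc1ccc(-[c:5]2[n:4][s:3][c:1](Br)[cH:2]2)cc1`. As drawn, from left to right, this step is a 1,3-dipolar cycloaddition of a nitrile sulfide to an alkyne.

The first molecule is a nitrile sulfide. Its reacting chain runs from C5 through N4 to S3, with a triple bond between C5 and N4, a formal positive charge on N4 and a formal negative charge on S3. C5 carries a benzene ring, and the ring position opposite that attachment carries a methoxymethyl group, a methylene joined to the oxygen of a methyl ether. No bond of this side chain is among those that change. The second molecule is bromoacetylene, a two-carbon alkyne with a triple bond between C1 and C2. Its two ends differ: C1 bears the bromine and C2 bears a hydrogen. Each end of the reacting chain meets one end of the alkyne. C5 takes C2 as its partner, and the C5-C2 bond forms; S3 takes C1 as its partner, and the S3-C1 bond forms. Two bonds form in this step, and none breaks. N4 gains no new partner. C5-N4 and C2-C1, both triple bonds as drawn in the reactants, become ring bonds of the product. The product is an isothiazole, a neutral five-membered ring of three carbons, one nitrogen and one sulfur. In it, C5 bears the aryl group, C1 bears the bromine and stands next to sulfur, and C2 bears the hydrogen between C1 and C5.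

Counted from the separated molecules: electronic energies, gas phase, geometries from B3LYP-D3(BJ)/def2-SVP throughout. +3.9 kcal/mol: by so much this step's barrier moves from B3LYP-D3(BJ)/def2-SVP, 8.1 kcal/mol, to ωB97M-V/def2-TZVP, 12.0 kcal/mol. In its class, 298 steps computed alike, the same change comes to +3.9 kcal/mol in the median and to between +3.2 kcal/mol and +5.3 kcal/mol in eight of ten: this step lies inside that span. Add the class's median to a barrier at B3LYP-D3(BJ)/def2-SVP: in eight of ten or more of these steps the sum lay within 1.4 kcal/mol of the barrier at ωB97M-V/def2-TZVP; on a next step of the class allow for as much. Tried on this step: 12.0 kcal/mol expected, 12.0 kcal/mol found at ωB97M-V/def2-TZVP: off by 0.0 kcal/mol, inside the allowance.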